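`C=C/[CH:3]=[N+:8](\C)[CH2-:7].C[C:9](CC#N)=[CH2:2]`

What happens to the barrier of this ring closure when the vinyl group on C3 gives way to an acetyl group? The vinyl member runs as `C=C/[CH:3]=[N+:8](\C)[CH2-:7].C[C:9](CC#N)=[CH2:2]>>C=C[C@H:3]1[N:8](C)[CH2:7][C@:9](C)(CC#N)[CH2:2]1`, and the acetyl member as `CC(=O)/[CH:3]=[N+:8](\C)[CH2-:7].C[C:9](CC#N)=[CH2:2]>>CC(=O)[C@H:3]1[N:8](C)[CH2:7][C@:9](C)(CC#N)[CH2:2]1`. Both use the same alkene, `[CH2:2]=[C:9](C)CC#N`, with its methyl and cyanomethyl groups on C9 and its bare methylene end at C2.

Read the drawings the way you would plan the reaction. C3 and C7 are the two ends of the dipole, with N8 between them. C3-C2 forms at one end, C7-C9 forms at the other, and a five-membered ring closes. C2-C9 and C3-N8 each drop to a single bond. The change sits directly on C3, an atom that gains a bond, and the rest of the two drawings is identical. That leaves three things open. How far apart do the two barriers come out, and in which direction? Does the new bond at C3 fare differently from the one at C7? Where does each reaction end up?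

Unless something else is named, barriers are counted from the separated molecules and given in electronic energy, in the gas phase, at ωB97M-V/def2-TZVP//B3LYP-D3(BJ)/def2-SVP. On that footing, going from the vinyl member to the acetyl member raises the barrier in electronic energy above the separated molecules at ωB97M-V/def2-TZVP//B3LYP-D3(BJ)/def2-SVP in the gas phase by 4.7 kcal/mol, from -0.3 kcal/mol to 4.4 kcal/mol.

Now the two transition states, one beside the other. The calculation has an endo transition state for the vinyl member and an endo, s-cis one for the acetyl member, s-cis meaning that the oxygen of the carbonyl group on C3 stands on the same side of its bond to C3 as the double bond C3-N8. Bond orders are Wiberg bond orders in the IAO basis, at B3LYP-D3(BJ)/def2-SVP. The changed group stands on C3. The bond to ask about is C3-C2, then C7-C9 at the other end of the dipole. Does either one run ahead in either member? C7-C9 and C3-C2 are about equally far along at the transition state of the vinyl member, and at the transition state of the acetyl member, C7-C9 and C3-C2 are about equally far along. Setting the two members side by side, the two members are about the same in the mean share of their change in bond order that the two forming bonds have made, the share of its change in bond order that C3-C2 has made, the share of its change in bond order that C7-C9 has made and the synchronicity, all at the transition state. As for the place on the path, the transition state is early in both members.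

How do the two barriers look at the other level of the calculation? The barrier in electronic energy above the separated molecules at B3LYP-D3(BJ)/def2-SVP in the gas phase for the vinyl member, -2.7 kcal/mol, is lower than that for the acetyl member, 0.8 kcal/mol.

Where does the step end once the ring has closed? The reaction energy in electronic energy between the separate, relaxed molecules of the two sides at ωB97M-V/def2-TZVP//B3LYP-D3(BJ)/def2-SVP in the gas phase for the vinyl member, -70.4 kcal/mol, is lower than that for the acetyl member, -60.3 kcal/mol.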